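In `CN[O:6][CH2:7][CH:3](C)[C:1](=O)O` the oxygen O6 carries a methylamino group on one side and the methylene carbon C7 on the other. C7 is joined to C3, a carbon that bears a methyl group, one hydrogen and the carboxylic acid carbon C1. The four labelled atoms thus stand in a chain, O6 to C7 to C3 to C1, and the two ends of that chain are unbonded in the reactant.

The products are `C[CH:3]=[CH2:7]` and `CN[O:6][C:1](=O)O`. Reading them against the reactant shows what has to happen. C7-O6 breaks and C3-C1 breaks, which frees the three-carbon fragment, and C3-C7 rises to a double bond in it. C1-O6 forms, so the acid carbon ends up on the oxygen that formerly held the methylene group. In effect the alkene unit is cut out from between O6 and C1. At the saddle point the reacting atoms form a ring of four atoms, made up of C1, C3, C7 and O6.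

The stationary points of this step, the saddle point and the minima on both sides, were optimised once only, and every other treatment is a single point on those structures. For what comes next, the level is B3LYP-D3(BJ)/def2-SVP in the gas phase and the energies are given in electronic energy, unless something else is named; a barrier is counted from the minimum at the reactant end of the path.

How high is the barrier of such a four-centre fragmentation, and how does the figure depend on the level that is asked? The optimisation itself yields a barrier in electronic energy above the minimum at the reactant end of the path at B3LYP-D3(BJ)/def2-SVP in the gas phase that comes to 70.7 kcal/mol. Leaving the dispersion term out leads to a barrier in electronic energy above the minimum at the reactant end of the path at B3LYP/def2-SVP//B3LYP-D3(BJ)/def2-SVP in the gas phase that comes to 71.4 kcal/mol. The next level in the series returns a barrier in electronic energy above the minimum at the reactant end of the path at M06-2X/def2-TZVP//B3LYP-D3(BJ)/def2-SVP in the gas phase that comes to 77.3 kcal/mol. The remaining level has a barrier in electronic energy above the minimum at the reactant end of the path at ωB97M-V/def2-TZVP//B3LYP-D3(BJ)/def2-SVP in the gas phase that comes to 76.0 kcal/mol.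

What separates the minima at the two ends of the path? The geometry's own level finds a reaction energy of 9.3 kcal/mol in electronic energy between the minima at the two ends of the path at B3LYP-D3(BJ)/def2-SVP in the gas phase. The same treatment with the dispersion term removed has a reaction energy of 7.1 kcal/mol in electronic energy between the minima at the two ends of the path at B3LYP/def2-SVP//B3LYP-D3(BJ)/def2-SVP in the gas phase. The two remaining single points supply a reaction energy of 8.2 kcal/mol in electronic energy between the minima at the two ends of the path at M06-2X/def2-TZVP//B3LYP-D3(BJ)/def2-SVP in the gas phase and a reaction energy of 8.5 kcal/mol in electronic energy between the minima at the two ends of the path at ωB97M-V/def2-TZVP//B3LYP-D3(BJ)/def2-SVP in the gas phase.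

The shifts of the barrier can now be stated in the same order of levels. As for the dispersion term, at B3LYP-D3(BJ)/def2-SVP, in electronic energy, the D3(BJ) dispersion term moves the barrier, counted from the minimum at the reactant end of the path, by 0.7 kcal/mol, which counts as about the same. For the second comparison, set against B3LYP-D3(BJ)/def2-SVP, M06-2X/def2-TZVP//B3LYP-D3(BJ)/def2-SVP raises the barrier, counted from the minimum at the reactant end of the path, by 6.6 kcal/mol, both in electronic energy in the gas phase. Finally, set against B3LYP-D3(BJ)/def2-SVP, ωB97M-V/def2-TZVP//B3LYP-D3(BJ)/def2-SVP raises the barrier, counted from the minimum at the reactant end of the path, by 5.3 kcal/mol, both in electronic energy in the gas phase.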